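Three bonds are at stake in `C1CC[C:3]([N+:9](=[O:5])[O-:4])([CH:6]2CCC2)CC1>>[O:5]=[N:9][OH:4].C1CC[C:3](=[C:6]2CCC2)CC1`: H6-O4 forms, while H6-C6 and C3-N9 break. As drawn, from left to right, this step is a five-centre loss of nitrous acid from a nitroalkane.

The reactant joins a six-membered ring and a four-membered ring through one single bond. C3 carries the nitro group, and its neighbour C6 carries H6. O4 belongs to the nitro group, so the chain H6, C6, C3, N9, O4 links the hydrogen to its new partner. Between C6 and C3, the drawing of the product shows that C6-C3 rises to a double bond.

Does the hydrogen move in a stage of its own, apart from the loss of N9? The path has a single stage.

How do H6 and N9 stand to each other about C6-C3? The optimised structure has an angle H6-C6-C3-N9 of 1° at the transition state.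

How long are the reacting bonds at the saddle point? The path starts with an H6-C6 distance of 1.10 Å at the reactant end of the path and a C3-N9 distance of 1.56 Å. The saddle point shows 1.33 Å for H6-O4 and 1.29 Å for H6-C6 and 2.38 Å for C3-N9 at the transition state.

How far has each bond come? Here the charges are IAO charges and the bond orders are of Wiberg's kind, in the IAO basis, at B3LYP-D3(BJ)/def2-SVP. At the hydrogen, H6-C6 has covered 53% of the way to its product bond order at the transition state, and H6-O4 has covered 47% of the way to its product bond order. Along the path H6-C6 and H6-O4 change together. At the nitrogen, C3-N9 has covered 80% of the way to its product bond order at the transition state, and C3-N9 is further along than H6-C6 at the transition state.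

Where between reactant and product does this structure lie? On average the three forming and breaking bonds stand at 60% of their change in bond order at the transition state, and the transition state is central.

What happens to the charge on the atoms that part from carbon? The reactant has N9 with a charge of 0.54 e at the reactant end of the path, and the saddle point has N9 with a charge of 0.24 e at the transition state. For the migrating atom, the reactant has H6 with a charge of 0.12 e at the reactant end of the path, and the saddle point has H6 with a charge of 0.27 e at the transition state.

How high is the climb? In what comes now, the level is PBE0-D3(BJ)/def2-SVP//B3LYP-D3(BJ)/def2-SVP in the gas phase, the energies are given in electronic energy and a barrier is counted from the reactant at its lowest located minimum, unless something else is named. The calculation gives a 51.9 kcal/mol barrier at PBE0-D3(BJ)/def2-SVP//B3LYP-D3(BJ)/def2-SVP in the gas phase, in electronic energy, above the reactant at its lowest located minimum.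

Where does the step end? The two products close it with a reaction energy of 33.0 kcal/mol at PBE0-D3(BJ)/def2-SVP//B3LYP-D3(BJ)/def2-SVP in the gas phase, in electronic energy, between the separate, relaxed molecules of the two sides. PBE0-D3(BJ)/def2-SVP puts this step's reaction energy too high: on the same geometries ωB97M-V/def2-TZVP gives +23.2 kcal/mol.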